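`C#[C:7][N:6](C)[C:8](C)=[O:9]`

I start with the ring. Four atoms carry everything that changes: N6, C7, C8 and O9. In the reactant `C#[C:7][N:6](C)[C:8](C)=[O:9]` three of the ring's edges are already bonds. N6 holds C7, the inner carbon of the ethynyl group. N6 also holds C8, the acyl carbon. C8 is double-bonded to O9. The fourth edge, between C7 and O9, is open.

Now the product, `C#[C:7][O:9]/[C:8](C)=[N:6]/C`. The ethynyl group has moved. C7 sits on O9. N6 keeps its methyl group and is now double-bonded to C8. I write the ledger down. C7-O9 forms. N6-C7 breaks. N6-C8 rises to a double bond. C8-O9 drops to a single bond. Four changes, one for each edge of the four-membered ring. C8 never leaves its neighbours; it is C7 that swaps partners, from nitrogen to oxygen.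

That leaves me with questions. Do the two bonds at C7 change in one go, or one after the other? If one after the other, which is it? Where on the path does the transition state lie? How high is it?

I need conventions before I read anything. For the bonds, the bond orders are of Wiberg's kind, in the IAO basis. For the energies, barriers are counted from the minimum at the reactant end of the path; unless something else is named they are given in electronic energy, in the gas phase, at B3LYP-D3(BJ)/def2-SVP.

I walk the path from the reactant end. The place to stop is the middle of the stretch, and the atom to watch there is C7. It has a nitrogen on one side and an oxygen on the other. How does it divide itself between them? The calculation gives the answer: at 50% of the stretch of the path in which the bonds change the electronic energy at B3LYP-D3(BJ)/def2-SVP in the gas phase is 56.3 kcal/mol above the minimum at the reactant end of the path, with C7-O9 at 1.52 Å (bond order 0.73), N6-C7 at 1.61 Å (0.76). I note both lengths and both bond orders and move on.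

The sequence question is now ripe. On this the calculation is plain: along the path N6-C7 lags behind C7-O9. I can pin each bond down. For the new bond, C7-O9 reaches half of its change at 36% of the stretch of the path in which the bonds change. For the old one, N6-C7 reaches half of its change at 60% of that stretch.

Next question: where is the top? I keep my eye on the same two edges of the ring and look for the energy maximum. According to the calculation, the transition state lies at 62% of that stretch. And how is the position to be called? Judged by how far the bond changes have come, the transition state is late.

Now the height. The calculation puts the saddle point at a 59.4 kcal/mol barrier in electronic energy above the minimum at the reactant end of the path at B3LYP-D3(BJ)/def2-SVP in the gas phase. A second level on the same geometry gives a 58.8 kcal/mol barrier in electronic energy above the minimum at the reactant end of the path at ωB97M-V/def2-TZVP//B3LYP-D3(BJ)/def2-SVP in the gas phase.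

One stop remains, at the product end of the stretch. What I want to see there is the N6-C7 edge of the ring, and what C7 has with O9. What is the energy at that place? The calculation finds that at 99% of the stretch of the path in which the bonds change the electronic energy at B3LYP-D3(BJ)/def2-SVP in the gas phase is 43.0 kcal/mol above the minimum at the reactant end of the path, with C7-O9 at 1.34 Å (bond order 1.06), N6-C7 at 2.16 Å (0.08).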